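`Clc1cccc([C:1]#[N+:4][O-:6])c1.C[C:8]#[CH:7]`

What does a swap of one group on C8, from methyl to methoxymethyl, do to the barrier of this ring closure? Start with the methyl member as drawn: `Clc1cccc([C:1]#[N+:4][O-:6])c1.C[C:8]#[CH:7]>>C[c:8]1[c:1](-c2cccc(Cl)c2)[n:4][o:6][cH:7]1`. You have two partners. In `Clc1cccc([C:1]#[N+:4][O-:6])c1`, C1 is triple-bonded to N4, N4 carries a formal plus charge, and O6 carries a formal minus charge. In `C[C:8]#[CH:7]`, C7 and C8 share the triple bond, C7 holds a hydrogen, and C8 holds the methyl group. Which bonds must form? Read the product: C1-C8 forms, O6-C7 forms, and a five-membered ring closes, with the chlorophenyl ring on C1 and the methyl group on C8.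

Now the change. The methoxymethyl member uses `COC[C:8]#[CH:7]` in place of that alkyne, and everything else stays as it was. Where does the new group sit? Directly on C8, an atom that gains a bond, with its ether oxygen one carbon away from C8. That oxygen is outside the reacting atoms. You can put two questions to this pair. What happens to the barrier? And what, if anything, differs at the transition state?

Energies come in here. Unless something else is named, an energy here is an electronic energy at ωB97M-V/def2-TZVP on geometries from B3LYP-D3(BJ)/def2-SVP in the gas phase and a barrier is counted from the separated molecules. How does the barrier respond to the swap? From the methyl member to the methoxymethyl member the barrier in electronic energy above the separated molecules at ωB97M-V/def2-TZVP//B3LYP-D3(BJ)/def2-SVP in the gas phase goes down by 2.8 kcal/mol, from 16.8 kcal/mol to 14.0 kcal/mol.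

Now to the transition state of each member. Bond orders are Wiberg bond orders in the IAO basis and charges are IAO charges, at B3LYP-D3(BJ)/def2-SVP. The group stands on C8, and C8 is one end of C1-C8. Set that bond beside O6-C7: which of the two has come further in the methyl member? At the transition state of the methyl member, C1-C8 and O6-C7 are about equally far along. And in the methoxymethyl member? C1-C8 and O6-C7 are about equally far along at the transition state of the methoxymethyl member. Where on the path do you stand at these structures? The transition state is early in both members. What about C8 itself, the atom that bears the group? The charge on C8 at the transition state of the methoxymethyl member, -0.10 e, is more negative than that at the transition state of the methyl member, -0.06 e. Move on to C1, O6 and C7, and to how evenly the bonds change: what do you see? The two members are about the same in the mean share of their change in bond order that the two forming bonds have made, the charge on C1, the charge on O6, the charge on C7 and the synchronicity, all at the transition state.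

Where does each step end? The products are `C[c:8]1[cH:7][o:6][n:4][c:1]1-c1cccc(Cl)c1` and `COC[c:8]1[cH:7][o:6][n:4][c:1]1-c1cccc(Cl)c1`, each with its own group on C8. The reaction energy in electronic energy between the separate, relaxed molecules of the two sides at ωB97M-V/def2-TZVP//B3LYP-D3(BJ)/def2-SVP in the gas phase for the methyl member, -81.9 kcal/mol, is higher than that for the methoxymethyl member, -85.8 kcal/mol. One comparison of barriers remains, to set beside the one you met above. The barrier in electronic energy above the separated molecules at B3LYP-D3(BJ)/def2-SVP in the gas phase for the methyl member, 13.1 kcal/mol, is higher than that for the methoxymethyl member, 9.7 kcal/mol.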